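`CO[C:1]1=[C:8](F)[CH2:9][S:7](=O)(=O)[CH2:2]1>>CO[C:1]([C:8](F)=[CH2:9])=[CH2:2].O=[S:7]=O`

`CO[C:1]1=[C:8](c2ncco2)[CH2:9][S:7](=O)(=O)[CH2:2]1>>CO[C:1]([C:8](c1ncco1)=[CH2:9])=[CH2:2].O=[S:7]=O`

As drawn, from left to right, either reaction is a cheletropic loss of sulfur dioxide from a 3-sulfolene to a diene.

What stays the same in the fluoro member and the oxazol-2-yl member is the whole frame. Each starts from a five-membered ring of four carbons and one sulfur, and the sulfur carries two oxygens. The ring double bond runs between C1 and C8, and C1 carries a methoxy group. The two ring methylene carbons, C2 and C9, are each bonded to S7. In both reactions C9-S7 and C2-S7 break, S7 leaves with its two oxygens, and the ring opens. No new bond joins atoms that were apart. The double bonds of the carbon chain shift instead: C9-C8 rises to a double bond, C1-C2 rises to a double bond, and C8-C1 drops to a single bond. The one change sits on C8. The fluoro member has a single fluorine there. The oxazol-2-yl member has a five-membered ring of one oxygen, one nitrogen and three carbons, joined through the carbon between oxygen and nitrogen. C8 keeps all its neighbours and stands next to C9, which loses its bond to S7. The products are sulfur dioxide and an open-chain diene with the methoxy group on C1 and the varied group on C8.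

Every barrier below is an electronic energy at B3LYP-D3(BJ)/def2-SVP; a barrier means, for both members, the height above the reactant at its lowest located minimum; gaps of 1.0 kcal/mol or less are left uncalled; the geometries come from the gas phase for both media.

In the gas phase the barrier is 19.5 kcal/mol for the fluoro member and 20.6 kcal/mol for the oxazol-2-yl member; the fluoro member's is the lower by 1.1 kcal/mol.

In a conductor-like polarizable continuum model of toluene the calculation gives 18.9 kcal/mol for the fluoro member and 19.9 kcal/mol for the oxazol-2-yl member: the two lie 1.0 kcal/mol apart, too close to call.

Going from the gas phase to the conductor-like model of toluene, the barrier of the fluoro member moves by -0.6 kcal/mol, that of the oxazol-2-yl member by -0.7 kcal/mol; with its sign, as the oxazol-2-yl member's barrier less the fluoro member's, the gap reads +1.1 kcal/mol and then +1.0 kcal/mol: a move of 0.1 kcal/mol.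

Among 397 counted pairs that 293 reactions of the class form, the sizes of the moves have these medians: 0.6 kcal/mol for a barrier, 0.4 kcal/mol for a gap; for eight of ten gaps the move is 0.8 kcal/mol or less; among the 225 pairs with a called gap in the gas phase the order is the same in the conductor-like model of toluene for 197, the other way round for none and too close to call for 28; this pair is one of those counted.

Should a further pair of this class come up, the estimate of the gap in the conductor-like model of toluene is the gap in the gas phase, to within 0.8 kcal/mol in eight cases of ten; the barriers themselves move somewhat further: 0.6 kcal/mol in the median against 0.4 kcal/mol, less than twice as far; these numbers are on the change of medium alone, not on how true the continuum model is.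

With 0.1 kcal/mol, the move of this pair's gap lies within the allowance of 0.8 kcal/mol; and the order that is called in the gas phase cannot be called in the conductor-like model of toluene.

How often such an estimate holds was counted on some computed cases of the class; for further cases it may hold less often.

Outside that comparison, on the same geometries, the more reliable ωB97M-V/def2-TZVP gives gas-phase barriers of 32.4 kcal/mol for the fluoro member and 33.5 kcal/mol for the oxazol-2-yl member.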